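`Br[C:7]([CH:2]=[CH2:4])=[CH2:6].FC[CH:8]=[O:9]>>FC[C@@H:8]1[CH2:6][C:7](Br)=[CH:2][CH2:4][O:9]1`

`CS(=O)(=O)[C:7]([CH:2]=[CH2:4])=[CH2:6].FC[CH:8]=[O:9]>>CS(=O)(=O)[C:7]1=[CH:2][CH2:4][O:9][C@@H:8](CF)[CH2:6]1`

Taken from left to right as drawn, each of the two reactions is a hetero-Diels-Alder reaction of a diene with a heterodienophile.

Both reactions have two molecules on the left-hand side and one on the right-hand side, and one of the two molecules on the left is the same in each: an aldehyde with C8 as its carbonyl carbon, O9 as its carbonyl oxygen and a fluoromethyl group on C8. The other molecule on the left is in each case an open chain of four carbons, C6, C7, C2 and C4, with double bonds C6-C7 and C2-C4. On the right, these four carbons and the atoms C8 and O9 make up a ring of six atoms. Two bonds form, C6-C8 and C4-O9. C7-C2 rises to a double bond, while C6-C7, C2-C4 and C8-O9 each drop to a single bond. The one group that is changed is a bromine atom in the bromo member and a methylsulfonyl group, attached through its sulfur atom, in the methylsulfonyl member. On both sides this group sits on C7, itself an atom whose bonds change. C7 is also directly bonded to C6, which is one end of the new bond C6-C8.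

Reactants and products keep the structures optimised at B3LYP-D3(BJ)/def2-SVP, at whichever level their energy is computed; a reaction energy is, for both members, the difference between the separate, relaxed molecules of the two sides, left-hand side subtracted from right-hand side; what is compared throughout is the electronic reaction energy in the gas phase; reaction energies are ranked with their signs, the more negative being the lower, and not ranked at 1.0 kcal/mol or less apart.

At B3LYP-D3(BJ)/def2-SVP the reaction energy of the bromo member is -31.4 kcal/mol and that of the methylsulfonyl member -33.0 kcal/mol: a difference of 1.6 kcal/mol, and the methylsulfonyl member lies lower.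

At ωB97M-V/def2-TZVP the bromo member shows a reaction energy of -31.0 kcal/mol, the methylsulfonyl member one of -33.4 kcal/mol, so that the methylsulfonyl member lies 2.4 kcal/mol lower.

The methylsulfonyl member's reaction energy less the bromo member's equals the energy of an exchange on paper, in which the methylsulfonyl member's reaction runs forwards and the bromo member's backwards.

On going from B3LYP-D3(BJ)/def2-SVP to ωB97M-V/def2-TZVP the reaction energy of the bromo member shifts by +0.4 kcal/mol, the one of the methylsulfonyl member by -0.4 kcal/mol; the difference reads -1.6 kcal/mol at B3LYP-D3(BJ)/def2-SVP and -2.4 kcal/mol at ωB97M-V/def2-TZVP and so changes by 0.8 kcal/mol.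

In this class, where 1,499 pairs of 1,358 reactions are counted, this change of level shifts a reaction energy by 1.3 kcal/mol and the difference within a pair by 0.5 kcal/mol, median sizes; in eight pairs out of ten the difference changes by at most 1.3 kcal/mol; of 1,075 pairs with a lower member at B3LYP-D3(BJ)/def2-SVP, that member is still the lower at ωB97M-V/def2-TZVP in 960, the other one in 2, and the call is too close in 113; this pair is one of the pairs counted for the class.

Looking ahead to the next pair of this class, the difference at B3LYP-D3(BJ)/def2-SVP serves as the estimate at ωB97M-V/def2-TZVP, to within 1.3 kcal/mol eight times out of ten; the ranking is kept in 960 of 1,075 ranked pairs; for a single reaction energy the median shift is 1.3 kcal/mol: at least twice a difference's 0.5 kcal/mol; agreement between the two settings is counted; the accuracy of either level is a separate matter.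

This pair: a change of 0.8 kcal/mol in the difference, within the 1.3 kcal/mol that covers eight pairs in ten; the methylsulfonyl member stays the lower member, at B3LYP-D3(BJ)/def2-SVP and at ωB97M-V/def2-TZVP.

How often such an estimate holds was counted on some computed cases of the class; for further cases it may hold less often.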